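Let us put the step on the board and read it slowly: `C1CO[B:6]([CH2:8][C:1]#[C:7]C2CC2)O1.[CH2:4]=[O:3]>>C1CO[B:6]([O:3][CH2:4][C:7](C2CC2)=[C:1]=[CH2:8])O1`. On the left, boron B6 has three neighbours: the two oxygens of a five-membered ring and the methylene carbon C8. C8 is joined to C1, and C1 is one end of the triple bond. The other end, C7, bears a cyclopropyl group. In the other reactant, C4 carries only its hydrogens and its double bond to O3. Partner A is `[C:1](#[C:7]C1CC1)[CH2:8][B:6]1OCCO1`, which bears C1, B6, C7 and C8, and partner B is `[CH2:4]=[O:3]`, which bears O3 and C4. The step drawn here, read from left to right, is a propargylboration of an aldehyde, in which the far end of the triple bond takes the carbonyl carbon over a ring of six.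

Now we compare the two sides of the arrow, atom by atom. C7-C4 forms, B6-O3 forms and C8-B6 breaks. O3-C4 drops to a single bond and C1-C8 rises to a double bond, so C1 ends up with double bonds to both C7 and C8. The cyclopropyl group stays on C7, and the boron ring comes through intact. That gives us our questions. One convention goes on the board for the rest of the discussion: charges are IAO charges and bond orders are Wiberg bond orders in the IAO basis, at B3LYP-D3(BJ)/def2-SVP. How long are the three bonds at the saddle point? Does oxygen reach boron at the same pace as C4 reaches C7? How far has C8-B6 gone? And which partner gives electrons to the other?

The reacting atoms B6, O3, C4, C7, C1 and C8 form a ring of six at the transition state, and the optimised structure has C7-C4 at 2.22 Å and B6-O3 at 1.55 Å and C8-B6 at 1.72 Å at the transition state. For scale, the starting structure has C8-B6 at 1.58 Å at the reactant end of the path. At the other side of the board we have C7-C4 at 1.52 Å at the product end of the path and B6-O3 at 1.35 Å.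

Now the two new bonds, side by side: B6-O3 has made 59% of its change in bond order at the transition state, and C7-C4 has made 27% of its change in bond order. In the calculation, at the transition state, C7-C4 is less advanced than B6-O3. And the bond that breaks? C8-B6 has made 26% of its change in bond order at the transition state, and at the transition state, C7-C4 and C8-B6 are about equally far along. Where on the path are we, then? On average the three forming and breaking bonds stand at 38% of their change in bond order at the transition state, and the saddle point is early.

Let us take the electrons next, beginning with the frontier orbitals: the gap from the HOMO of partner B to the LUMO of partner A at B3LYP-D3(BJ)/def2-SVP, 8.5 eV, is larger than the gap from the HOMO of partner A to the LUMO of partner B at B3LYP-D3(BJ)/def2-SVP, 4.9 eV. Now the charge itself: partner B has given up 0.09 e of charge at the transition state, and partner A has taken up 0.09 e of charge at the transition state. We can follow this on the oxygen, which carries -0.37 e on O3 at the reactant end of the path and -0.30 e on O3 at the transition state.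

What remains is the energy, so how high is the climb? What follows is enthalpy at ωB97M-V/def2-TZVP on geometries from B3LYP-D3(BJ)/def2-SVP in the gas phase, with each barrier counted from the complex of the two partners, wherever nothing else is named. The calculation gives a barrier of 8.8 kcal/mol above the complex of the two partners, in enthalpy at ωB97M-V/def2-TZVP//B3LYP-D3(BJ)/def2-SVP in the gas phase. And where does the step end? Computed from end to end, the path has a reaction energy of -36.8 kcal/mol between the minima at the two ends of the path, in enthalpy at ωB97M-V/def2-TZVP//B3LYP-D3(BJ)/def2-SVP in the gas phase.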